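The 2-furyl member: `C[C@H:8]1[S:2][CH:9]=[C:6]1c1ccco1>>C/[CH:8]=[C:6](\c1ccco1)[CH:9]=[S:2]`. The propanoyl member: `CCC(=O)[C:6]1=[CH:9][S:2][C@H:8]1C>>CCC(=O)/[C:6]([CH:9]=[S:2])=[CH:8]\C`. As drawn, from left to right, either reaction is a four-electron ring opening of a 2H-thiete.

The single change between the two structures is the group on C6: the 2-furyl member bears a furan ring, joined through the carbon beside its oxygen, and the propanoyl member bears a propanoyl group, joined through its carbonyl carbon. Each reactant holds a four-membered ring of one sulfur and three carbon atoms. Going round it, S2 is bonded to C9, C9 is double-bonded to C6, C6 is bonded to C8, and C8 closes the ring back to S2. C8 is the saturated ring carbon and carries a methyl group and one hydrogen; C9 carries one hydrogen. In both members, S2-C8 is the one bond that breaks, and no new bond forms. S2-C9 rises to a double bond, C6-C8 rises to a double bond, and C9-C6 drops to a single bond. Each product is an open chain: C6 bears a thioaldehyde end, C9 double-bonded to S2, and is double-bonded to C8, which carries the methyl group. The group that differs sits on C6, next to the breaking bond: C6 is bonded to C8, an end of S2-C8.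

Either member's barrier starts from the reactant at its lowest located minimum; no lower barrier is named where the two lie within 1.0 kcal/mol; the barriers are given in electronic energy, all of them at B3LYP-D3(BJ)/def2-SVP; no structure is optimised anew in the solvent model: the geometries are the gas-phase ones. For the 2-furyl member the barrier in the gas phase is 21.7 kcal/mol, for the propanoyl member it is 20.3 kcal/mol: the propanoyl member has the lower barrier, by 1.4 kcal/mol. In a conductor-like polarizable continuum model of toluene one finds a barrier of 21.3 kcal/mol for the 2-furyl member and of 20.0 kcal/mol for the propanoyl member: the propanoyl member has the lower barrier, by 1.3 kcal/mol. Between the gas phase and the conductor-like model of toluene the two barriers move by -0.4 kcal/mol (the 2-furyl member) and -0.3 kcal/mol (the propanoyl member); taken as the propanoyl member's barrier less the 2-furyl member's, the gap is -1.4 kcal/mol in the gas phase and -1.3 kcal/mol in the conductor-like model of toluene, a move of 0.1 kcal/mol. With 114 pairs of 91 reactions of this class counted, the median size of a barrier's move is 0.6 kcal/mol, that of a gap's move 0.2 kcal/mol; 0.5 kcal/mol or less is the move of eight gaps in ten; among the 72 pairs with a called gap in the gas phase the order is the same in the conductor-like model of toluene for 69, the other way round for none and too close to call for 3; this pair is one of those counted. For a further pair of this class, what the gap is in the gas phase serves as the estimate in the conductor-like model of toluene, and eight of ten stay within 0.5 kcal/mol of that; the barriers themselves move at least twice as far: 0.6 kcal/mol in the median against 0.2 kcal/mol; these numbers are on the change of medium alone, not on how true the continuum model is. For this pair the gap's move is 0.1 kcal/mol: within the 0.5 kcal/mol that covers eight cases of ten; and the order stands: the lower barrier is the propanoyl member's in the gas phase and in the conductor-like model of toluene.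

How often such an estimate holds was counted on some computed cases of the class; for further cases it may hold less often.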